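`COC(=O)C[C:9](CC(=O)OC)=[O+:8][O-:7].[OH2:2]>>COC(=O)C[C:9](CC(=O)OC)([O:8][OH:7])[OH:2]`
`C[C:9](C)=[O+:8][O-:7].[OH2:2]>>C[C:9](C)([O:8][OH:7])[OH:2]`
Taken from left to right as drawn, the one reaction is an addition of the O-H bond of a single water or alcohol molecule across a carbonyl oxide, computed in the gas phase and so is the other.

The single change between the two structures lies on the two carbons attached to C9: each is a methylene carbon bearing a methoxycarbonyl group in the methoxycarbonyl member, and a methyl carbon bearing a hydrogen at that position in the hydrogen member. The left-hand side of each reaction holds two separate molecules, a carbonyl oxide and one water molecule. In the carbonyl oxide, C9 is double-bonded to O8, which carries a formal positive charge and is bonded to O7, which carries a formal negative charge. The water molecule brings O2 and H2. The right-hand side of each reaction holds one neutral molecule, in which C9 bears O2 as a hydroxyl group and also O8, with O7 attached to O8 and the former H2 attached to O7. In both reactions, two bonds form, C9-O2 and O7-H2. O2-H2 breaks, and C9-O8 drops to a single bond. On both sides of the methoxycarbonyl member, each methoxycarbonyl group sits on a carbon next to C9, one carbon removed from that atom.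

In the solvent model no structure is relaxed again: reactants and products stand as optimised in the gas phase; right-hand side less left-hand side, taken between the separate, relaxed molecules of the two sides: that is either member's reaction energy; the level B3LYP-D3(BJ)/def2-SVP and electronic energy are common to the four reaction energies; reaction energies are ranked with their signs, the more negative being the lower, and not ranked at 1.0 kcal/mol or less apart. In the gas phase the reaction energy of the methoxycarbonyl member is -50.9 kcal/mol and that of the hydrogen member -44.1 kcal/mol, so that the methoxycarbonyl member lies 6.8 kcal/mol lower. For the reaction energy in a conductor-like polarizable continuum model of acetonitrile the calculation returns -43.6 kcal/mol for the methoxycarbonyl member and -36.5 kcal/mol for the hydrogen member; the methoxycarbonyl member's reaction energy is the lower of the two, by 7.1 kcal/mol. Run the hydrogen member's reaction forwards and the methoxycarbonyl member's backwards, on paper: the energy of that exchange is the hydrogen member's reaction energy less the methoxycarbonyl member's. From the gas phase to the conductor-like model of acetonitrile, +7.3 kcal/mol is the shift of the methoxycarbonyl member's reaction energy and +7.6 kcal/mol that of the hydrogen member's; the difference was +6.8 kcal/mol and becomes +7.1 kcal/mol: a change of 0.3 kcal/mol. The count for this class covers 132 pairs built from 95 reactions: a reaction energy shifts by 6.8 kcal/mol in the median, a difference by 0.6 kcal/mol (sizes only); eight in ten differences change by 1.6 kcal/mol at most; ranking is possible in the gas phase for 87 pairs: in the conductor-like model of acetonitrile the ranking comes out the same in 79, opposite in none, too close to call in 8; that count includes this pair. Looking ahead to the next pair of this class, no correction is applied: the difference in the gas phase is taken over in the conductor-like model of acetonitrile, and eight times out of ten that misses by 1.6 kcal/mol or less; the ranking is kept in 79 of 87 ranked pairs; the 0.6 kcal/mol of a difference compares with 6.8 kcal/mol for a reaction energy on its own: at least double; agreement between the two settings is counted; the accuracy of the continuum model is a separate matter. This pair's own difference changes by 0.3 kcal/mol between the two settings, within the rule's 1.6 kcal/mol; in the gas phase as in the conductor-like model of acetonitrile, the lower reaction energy belongs to the methoxycarbonyl member.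

How often such an estimate holds was counted on some computed cases of the class; for further cases it may hold less often.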